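`C=CC[N:3]=[N+:6]=[N-:5].C[C:2]#[C:8]Br`

The ring of atoms in which the bonds change has five atoms at the saddle point, N3, N6 and N5 of the azide with C2 and C8 of the alkyne, in the reaction `C=CC[N:3]=[N+:6]=[N-:5].C[C:2]#[C:8]Br>>C=CC[n:3]1[n:6][n:5][c:2](C)[c:8]1Br`. The step drawn here, read from left to right, is a 1,3-dipolar cycloaddition of an azide to an alkyne. The azide `C=CC[N:3]=[N+:6]=[N-:5]` holds a chain of three nitrogen atoms. N3 is the inner end of that chain and carries the allyl group through its methylene carbon; N6 is the central atom, drawn with a formal positive charge; N5 is the outer end, drawn with a formal negative charge and bearing no substituent. The alkyne `C[C:2]#[C:8]Br` has two carbons, C2 and C8, joined by a triple bond. C2 bears a methyl group, C8 bears a bromine atom, and neither carries hydrogen. Each end of the azide chain meets one alkyne carbon: N3 bonds to C8, the carbon with the bromine, and N5 bonds to C2, the carbon with the methyl group. N3-C8 forms and N5-C2 forms, and these are the two new bonds of the step. No bond is drawn as breaking, and every atom of the two molecules stays in the product. Three further bonds change in order. N3-N6 and N6-N5 are drawn as double bonds in the azide, C8-C2 is drawn as a triple bond in the alkyne, and in the product all three are ring bonds. The product `C=CC[n:3]1[n:6][n:5][c:2](C)[c:8]1Br` is a triazole, a five-membered ring with three adjacent nitrogens and two adjacent carbons. Around this ring N3 is bonded to N6, N6 to N5, N5 to C2, C2 to C8, and C8 back to N3. The formal charges of the azide are absent from the drawn product. The substituents stand on neighbouring ring positions: the allyl group on N3, the bromine atom on C8 beside it, and the methyl group on C2 beside C8 and N5. N6 and N5 bear no substituent. The carbon-carbon double bond of the allyl group stands outside the ring and is drawn alike on both sides of the reaction. At B3LYP-D3(BJ)/def2-SVP in the gas phase: electronic energies, counted from the complex of the two partners; a bond's progress is the share made of its change in Wiberg bond order between the path's two ends. This step's barrier is 19.5 kcal/mol and its reaction energy -71.6 kcal/mol. At the saddle point N3-C8 measures 2.18 Å (bond order 0.26) and N5-C2 measures 2.25 Å (bond order 0.26). The 145 steps of its class, computed alike, have a median of 22% for how far the two forming bonds have come at the saddle point, and eight of ten lie between 21% and 24%; here it is 21% on the mean: this step lies at the lower edge of that span, within a point of its end. These steps split at their median reaction energy, -66.6 kcal/mol: the more downhill half has its saddle points at a median of 21%, the other half at 22%: within a point of each other: in this class the two halves do not part; this step is of the more downhill half. Over 87 classes computed alike the classes' saddle points lie at a median of 27% in the most downhill third of the classes, by their median reaction energies (-107.9 kcal/mol to -31.5 kcal/mol), of 39% in the middle third and of 51% in the third at the uphill end (-9.5 kcal/mol to +39.7 kcal/mol); this step's class, at -66.6 kcal/mol, stands in the first third; for related steps textbooks know this direction, the more downhill the earlier the saddle point, as the Hammond postulate. On a next step of this step's class allow for 2 points to either side of the class's median: eight of ten or more of its steps lie within that.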